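`CC(=O)O[C@H]1CC[C@H](C(=O)Nc2ccc3[nH]c(-c4ccc(N[C:4](=[O:1])[C@@H:5]5[CH2:6][CH2:7][C@H:2]([O:3]C(C)=O)[CH2:9][CH2:8]5)cc4)nc3c2)CC1`

Beside the ring that moves sit an acetoxy group, joined through O3 to C2, and an amide, joined through its carbonyl carbon C4 to C5. Past that amide, its nitrogen carries an aryl ring, then come a benzimidazole, another amide and another acetoxycyclohexane at the far end. Here is the drawing: `CC(=O)O[C@H]1CC[C@H](C(=O)Nc2ccc3[nH]c(-c4ccc(N[C:4](=[O:1])[C@@H:5]5[CH2:6][CH2:7][C@H:2]([O:3]C(C)=O)[CH2:9][CH2:8]5)cc4)nc3c2)CC1`. The step is a cyclohexane ring moving out of its chair. The moving part reads as the ring C2-C9-C8-C5-C6-C7, with both neighbouring groups attached across from each other. A neural network potential named OrbMol v2 gave the energies and coordinates.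

The forecaster began from bare cyclohexane, where the twist-boat and the crossing towards it both sit well above the chair, and judged that the barrier comes mostly from forcing a stretch of ring torsions toward eclipsing, so substituents ought only to adjust it. Reading the drawing, the forecaster saw C2 and C5 across the ring from each other with cis substituents, which forced an axial group in the starting chair, and took that group to be the more demanding C4 on C5, with gauche contacts to the ring carbons and syn-axial contacts to hydrogens on C7 and C9, while O3 on C2 sat comfortably equatorial. The start therefore looked somewhat strained already. On leaving the chair, the forecaster reasoned, the axial carbonyl group could tilt outward and the cis pair could settle into a twist-boat with both groups roughly pseudo-equatorial, releasing part of that strain, which should lower the end energy and, less fully, the barrier. The amide was free to rotate away from clashes, and the benzimidazole, the aryl ring and the far acetoxycyclohexane were judged spectators, too distant to matter in the gas phase. The forecast therefore placed both the barrier and the twist-boat a little under the parent values.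

In the chair, O3 on C2 is equatorial and C4 on C5 is axial. The path starts from this chair, which need not be the lower one. From the chair the ring moves to a twist-boat, and a turn about C5-C4 comes with the motion. The potential approximates ωB97M-V in def2-TZVPD. The total pucker of the ring reads 0.60 Å in the transition state, against 0.57 Å in the chair and 0.78 Å in the twist-boat. Gas-phase electronic energy is meant, counted from the starting form, if nothing else is said. The passage costs a barrier of 9.9 kcal/mol in electronic energy. The path was traced from a single starting conformer. The same step carries a free energy barrier of 9.7 kcal/mol at 298 K (Grimme's treatment of low modes). The second minimum sits 4.6 kcal/mol above the first in electronic energy, and in free energy at 298 K the end lies at 4.4 kcal/mol against the start. The ring also faces a barrier of 5.3 kcal/mol in electronic energy for the way back. On the barrier in electronic energy the forecaster said 10.0 kcal/mol, which is 0.1 kcal/mol too high, and the guess of 4.6 kcal/mol for the end minus the start in electronic energy met the computed value. The opposite chair lies beyond this step and was not calculated.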